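A: How high is the barrier for turning one ring against the other in these two compounds?

B: Turn to the drawing first. Here is `n1c2[c:7]([n:6]([n:5]1)-[c:8]1[c:2](cc(OC)c(OC)[cH:3]1)Br)[cH:4]ccc2`, molecule A: a benzene ring carrying a bromine and, across the ring, a pair of methoxy groups on adjacent carbons, bonded at C8 to N6 of a benzotriazole.

A: Beside it stands `c1(n[n:14]2c(s1)n[n:13][c:11]2-[c:9]1[cH:10]ccc[c:15]1[Br:12])-c1ccccc1`, molecule B: a benzene ring with one bromine, bonded at C9 to C11 of a triazole ring, and that triazole is fused to a thiadiazole ring. A phenyl group sits on the thiadiazole, at the end away from C11.

B: Behind the structures and energies stands OrbMol v2, a neural network potential. Both drawings join a benzene ring to the five-membered ring of a fused system, and each benzene ring carries a bromine.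

A: In each the step is the passage of two joined aromatic rings through one plane. The axes differ in their atoms: N6-C8 joins nitrogen to carbon, and C9-C11 joins carbon to carbon.

B: The fused partners differ as well, a benzene ring in molecule A and a sulfur-bearing ring in molecule B. Next to the axis of molecule A, C2 bears a bromine, C3 bears a hydrogen, C7 belongs to a fused ring and N5 is bare. Next to the axis of molecule B, N14 belongs to a fused ring, N13 is bare, C15 bears a bromine and C10 bears a hydrogen.

A: What meets what on the way through?

B: Going through the plane brings C7 of molecule A past C3 and N5 past C2. At the top, where C7 of molecule A meets C3, H4···H3 is down to 1.74 Å. Going through the plane brings C15 of molecule B past N13 and C10 past N14. On the edge where C15 of molecule B faces N13, the closest contact at the top is Br12···N13 at 3.02 Å.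

A: How far do the rings turn?

B: At the outset the angle between the two ring planes of molecule A is about 65°, at the top 0°, at the finish about 65°. The twist of one ring against the other of molecule B moves from about 50° through 1° at the top to about 55°.

A: Now, how high are the tops?

B: Values are gas-phase electronic energy, counted from the first minimum. The two paths show a climb of 11.6 kcal/mol to the saddle point for molecule A and a saddle point 2.4 kcal/mol above the start for molecule B. One starting conformer of each molecule was followed.

A: And the finish of each path?

B: The end minus the start of molecule A is 0.0 kcal/mol, too little to call one the lower. The end of molecule B lies at 0.1 kcal/mol against the start, which counts as level. The potential aims to copy ωB97M-V with def2-TZVPD. Each path here turns about its own axis, N6-C8 or C9-C11. A single saddle point was computed for each molecule, and more may exist.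

A: Now put the two side by side. Molecule B passes over a barrier 9.2 kcal/mol lower than that of molecule A.

B: Keep the drawings in view: the methoxy groups belong to molecule A alone, and the phenyl group and the sulfur to molecule B alone. These are different molecules, so a gap in barrier need not come from the axis alone.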